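`[BH3-:7][NH3+:9].COc1cccc([C:1](C(F)(F)F)=[O:8])c1`

How high is the barrier for each group on C1, and what else moves with it?

Let us take this one step at a time. The one position that varies is the group on C1, and nine groups are tried there: 3-methoxyphenyl, 4-methylphenyl, 2-chlorophenyl, 3-cyanophenyl, 4-cyanophenyl, 4-bromophenyl, pentafluorophenyl, 2-methoxyphenyl and 4-(trifluoromethyl)phenyl. The rest stays fixed: C1 also bears a trifluoromethyl group and O8, and the partner is always `[BH3-][NH3+]`.

Look at one member, `[BH3-:7][NH3+:9].COc1cccc([C:1](C(F)(F)F)=[O:8])c1>>[BH2:7][NH2:9].COc1cccc([C@@H:1](C(F)(F)F)[OH:8])c1`. H7 travels from boron B7 to C1, and H9 travels from N9 to O8. Two bonds form, H7-C1 and H9-O8. Two break, B7-H7 and H9-N9. C1-O8 drops to a single bond. The same step does all of this in each member.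

What differs sits on the ring bonded to C1, and the structures sort the rings by place. The 2-chlorophenyl and 2-methoxyphenyl members, such as `[O:8]=[C:1](c1ccccc1Cl)C(F)(F)F`, carry their group on the neighbour of the ring carbon bonded to C1. The 3-methoxyphenyl and 3-cyanophenyl members carry it one atom on from that neighbour. The 4-methylphenyl, 4-cyanophenyl, 4-bromophenyl and 4-(trifluoromethyl)phenyl members, such as `Cc1ccc([C:1](=[O:8])C(F)(F)F)cc1`, carry it opposite the ring carbon bonded to C1. The pentafluorophenyl member has fluorine on all five remaining ring carbons.

What do the barriers come to? Barriers are counted from the separated molecules; unless something else is named they are given in electronic energy, in the gas phase, at ωB97M-V/def2-TZVP//B3LYP-D3(BJ)/def2-SVP. The lowest barriers in electronic energy above the separated molecules at ωB97M-V/def2-TZVP//B3LYP-D3(BJ)/def2-SVP in the gas phase in the series are about the same: -1.2 kcal/mol for the pentafluorophenyl member and -0.4 kcal/mol for the 2-chlorophenyl member. Among the other members, the barrier in electronic energy above the separated molecules at ωB97M-V/def2-TZVP//B3LYP-D3(BJ)/def2-SVP in the gas phase for the 2-methoxyphenyl member, 1.0 kcal/mol, and that for the 4-(trifluoromethyl)phenyl member, 1.1 kcal/mol, are about the same. Turning to the two rings with a cyano group, the barrier in electronic energy above the separated molecules at ωB97M-V/def2-TZVP//B3LYP-D3(BJ)/def2-SVP in the gas phase for the 3-cyanophenyl member, 0.7 kcal/mol, and that for the 4-cyanophenyl member, 0.7 kcal/mol, are about the same. The ring with bromine comes out with a barrier of 1.9 kcal/mol in electronic energy above the separated molecules at ωB97M-V/def2-TZVP//B3LYP-D3(BJ)/def2-SVP in the gas phase for the 4-bromophenyl member. The barrier in electronic energy above the separated molecules at ωB97M-V/def2-TZVP//B3LYP-D3(BJ)/def2-SVP in the gas phase for the 3-methoxyphenyl member, 2.9 kcal/mol, and that for the 4-methylphenyl member, 3.2 kcal/mol, are about the same. Across all nine, the calculation finds a range of 4.4 kcal/mol between the lowest and the highest value of the barrier in electronic energy above the separated molecules at ωB97M-V/def2-TZVP//B3LYP-D3(BJ)/def2-SVP in the gas phase in the series.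

Where along the path do these saddle points stand? The bond orders are of Wiberg's kind, in the IAO basis and the charges are IAO charges, at B3LYP-D3(BJ)/def2-SVP. The transition state is early in all nine members. Now take the new bond to C1, in rising order of the length of H7-C1 at the transition state: the 2-chlorophenyl member, 1.42 Å, and the 3-methoxyphenyl member, 1.42 Å, and the 4-bromophenyl member, 1.42 Å, and the 4-methylphenyl member, 1.42 Å, and the pentafluorophenyl member, 1.42 Å, and the 3-cyanophenyl member, 1.43 Å, and the 4-(trifluoromethyl)phenyl member, 1.43 Å, and the 4-cyanophenyl member, 1.43 Å, about the same; the 2-methoxyphenyl member, 1.47 Å. Look closely at the ring with a methoxy group on that neighbouring carbon: its optimised structure has 1.49 Å for H9-O8 and 1.47 Å for H7-C1 and 1.09 Å for H9-N9 and 1.33 Å for B7-H7 at the transition state of the 2-methoxyphenyl member. How do the bonds to its two travelling hydrogens compare? B7-H7 is further along than H9-O8 at the transition state of the 2-methoxyphenyl member, and at the transition state of the 2-methoxyphenyl member, H9-O8 and H9-N9 are about equally far along.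

Now the reaction energies, ring by ring. Four rings carry their group opposite the carbon bonded to C1, and two of them have a reaction energy of -26.0 kcal/mol in electronic energy between the separate, relaxed molecules of the two sides at ωB97M-V/def2-TZVP//B3LYP-D3(BJ)/def2-SVP in the gas phase for the 4-methylphenyl member and a reaction energy of -27.1 kcal/mol in electronic energy between the separate, relaxed molecules of the two sides at ωB97M-V/def2-TZVP//B3LYP-D3(BJ)/def2-SVP in the gas phase for the 4-bromophenyl member. The other two of these have a reaction energy of -28.6 kcal/mol in electronic energy between the separate, relaxed molecules of the two sides at ωB97M-V/def2-TZVP//B3LYP-D3(BJ)/def2-SVP in the gas phase for the 4-cyanophenyl member and a reaction energy of -28.2 kcal/mol in electronic energy between the separate, relaxed molecules of the two sides at ωB97M-V/def2-TZVP//B3LYP-D3(BJ)/def2-SVP in the gas phase for the 4-(trifluoromethyl)phenyl member. The two rings with the group one atom on from the neighbour have a reaction energy of -26.6 kcal/mol in electronic energy between the separate, relaxed molecules of the two sides at ωB97M-V/def2-TZVP//B3LYP-D3(BJ)/def2-SVP in the gas phase for the 3-methoxyphenyl member and a reaction energy of -28.5 kcal/mol in electronic energy between the separate, relaxed molecules of the two sides at ωB97M-V/def2-TZVP//B3LYP-D3(BJ)/def2-SVP in the gas phase for the 3-cyanophenyl member. The two rings with the group on the neighbour itself have a reaction energy of -30.4 kcal/mol in electronic energy between the separate, relaxed molecules of the two sides at ωB97M-V/def2-TZVP//B3LYP-D3(BJ)/def2-SVP in the gas phase for the 2-methoxyphenyl member and a reaction energy of -32.1 kcal/mol in electronic energy between the separate, relaxed molecules of the two sides at ωB97M-V/def2-TZVP//B3LYP-D3(BJ)/def2-SVP in the gas phase for the 2-chlorophenyl member. The ring with five fluorines has a reaction energy of -33.9 kcal/mol in electronic energy between the separate, relaxed molecules of the two sides at ωB97M-V/def2-TZVP//B3LYP-D3(BJ)/def2-SVP in the gas phase for the pentafluorophenyl member.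

Does the reaction energy go along with the barrier here?

Among the nine members, in every pair that differs in both, the lower barrier in electronic energy above the separated molecules at ωB97M-V/def2-TZVP//B3LYP-D3(BJ)/def2-SVP in the gas phase goes with the lower reaction energy between the separate, relaxed molecules of the two sides.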